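`O=CC[C:4](CC=O)=[O+:8][O-:7].[OH2:6]>>O=CC[C:4](CC=O)([O:8][OH:7])[OH:6]`

`C[C:4](C)=[O+:8][O-:7].[OH2:6]>>C[C:4](C)([O:8][OH:7])[OH:6]`

The pair shown is made of two reactions of a single class: from left to right as drawn, an addition of the O-H bond of a single water or alcohol molecule across a carbonyl oxide, computed in the gas phase each time.

The formyl member and the hydrogen member share one reacting core. On the left-hand side of each stand two molecules: a carbonyl oxide, with C4 double-bonded to O8, a positive charge on O8 and a negative charge on the end oxygen O7, and a single water molecule, O6 with its H6. On the right-hand side of each stands one neutral molecule. Two bonds are new there: C4-O6, which puts a hydroxyl group on C4, and O7-H6, which caps the end oxygen. The O6-H6 bond is gone, and C4-O8 drops to a single bond. The one change from member to member lies in the two carbon arms on C4. The hydrogen member has a methyl group as each arm. In the formyl member, one hydrogen of each methyl is replaced by a formyl group, giving two formyl groups in all. Neither stands on a reacting atom: each sits on the carbon next to C4, two bonds from C4, on the left-hand side and the right-hand side alike.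

The structures of reactants and products were optimised once, at B3LYP-D3(BJ)/def2-SVP, and both levels use them; one definition serves both members: right-hand side less left-hand side, taken between the separate, relaxed molecules of the two sides; a difference of 1.0 kcal/mol or less is too close to call; above that, the lower reaction energy is the more negative or less positive one; neither the kind of energy nor the medium changes: each number is an electronic reaction energy in the gas phase.

The formyl member's reaction energy at B3LYP-D3(BJ)/def2-SVP amounts to -49.7 kcal/mol, the hydrogen member's to -44.1 kcal/mol: the formyl member is lower in reaction energy by 5.6 kcal/mol.

Taken at ωB97M-V/def2-TZVP, the reaction energy is -46.3 kcal/mol in the formyl member's case and -42.4 kcal/mol in the hydrogen member's; the difference comes to 3.9 kcal/mol, and the lower value belongs to the formyl member.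

Run the hydrogen member's reaction forwards and the formyl member's backwards, on paper: the energy of that exchange is the hydrogen member's reaction energy less the formyl member's.

The formyl member's reaction energy shifts by +3.4 kcal/mol between B3LYP-D3(BJ)/def2-SVP and ωB97M-V/def2-TZVP; the hydrogen member's shifts by +1.7 kcal/mol; the difference between the two changes by 1.7 kcal/mol, from +5.6 kcal/mol to +3.9 kcal/mol.

From 95 reactions of this class 132 pairs were formed and counted: 1.2 kcal/mol is the median size of a difference's change, 1.4 kcal/mol that of a reaction energy's shift; in eight pairs out of ten the change is 1.9 kcal/mol or less; of 87 pairs with a lower member at B3LYP-D3(BJ)/def2-SVP, that member is still the lower at ωB97M-V/def2-TZVP in 73, the other one in 1, and the call is too close in 13; this pair was itself counted.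

In the case of one more pair from this class, the difference at B3LYP-D3(BJ)/def2-SVP serves as the estimate at ωB97M-V/def2-TZVP, to within 1.9 kcal/mol eight times out of ten; the lower member stays the lower in 73 of 87 pairs that can be ranked; one reaction energy alone shifts by 1.4 kcal/mol in the median, more than the 1.2 kcal/mol of a difference but short of double; the accuracy of either level is not what these counts test.

This pair's own difference changes by 1.7 kcal/mol between the two settings, within the rule's 1.9 kcal/mol; at B3LYP-D3(BJ)/def2-SVP as at ωB97M-V/def2-TZVP, the lower reaction energy belongs to the formyl member.

How often such an estimate holds was counted on some computed cases of the class; for further cases it may hold less often.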